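Four bonds have to be made or broken across `C[C:6](C)(C1OCCO1)[c:5]1[n:7][o:8][c:1](=O)[o:2]1>>C[C:6](C)(C1OCCO1)[N:7]=[C:5]=[O:2].O=[C:1]=[O:8]`: C6-N7 forms, while C6-C5, N7-O8 and C1-O2 break. The step drawn here, read from left to right, is a loss of carbon dioxide from a dioxazolone to an isocyanate (the Lossen type). The left side is a single molecule, `C[C:6](C)([c:5]1[n:7][o:8][c:1](=O)[o:2]1)C1OCCO1`, whose dioxazolone is a five-membered ring of two carbons, one nitrogen and two oxygens. Starting at C5, the ring runs through N7, O8, C1 and O2 and closes back on C5. C1 carries a carbonyl oxygen outside the ring, and C5 carries the side chain through C6. Beyond C5, C6 bears two methyl groups and one carbon of a dioxolane ring, the carbon that stands between the two oxygens of that ring. The right side is two separate molecules. The isocyanate `C[C:6](C)([N:7]=[C:5]=[O:2])C1OCCO1` has the chain C6, N7, C5, O2, with N7 bonded to C6 in place of O8. C5-O2 rises to a double bond. The second molecule is carbon dioxide, `O=[C:1]=[O:8]`, made up of C1, O8 and the carbonyl oxygen of the ring. O8-C1 rises to a double bond. The two levels differ in how the energy is computed, not in the structures: the geometries are those of B3LYP-D3(BJ)/def2-SVP; all energies are electronic energies in the gas phase; by reaction energy is meant the difference between the separate, relaxed molecules of the two sides. This step's reaction energy reads -46.5 kcal/mol at B3LYP/def2-SVP and -43.4 kcal/mol at B3LYP-D3(BJ)/def2-SVP: the reaction energy shifts by +3.1 kcal/mol. For this class (256 counted steps), the shift has a median of +3.5 kcal/mol, eight of ten from +3.2 kcal/mol to +4.2 kcal/mol; this step is among those counted and lies under that span. On a further step of the class, add 3.5 kcal/mol to its reaction energy at B3LYP/def2-SVP to estimate the one at B3LYP-D3(BJ)/def2-SVP, usually to within 0.7 kcal/mol, that span's farthest reach from its median; the margin tells how well the one level can stand in for the other in this class, not how accurate either is. Worked on this step, -46.5 kcal/mol plus 3.5 kcal/mol makes -43.0 kcal/mol; at B3LYP-D3(BJ)/def2-SVP the calculation gives -43.4 kcal/mol, a gap of 0.4 kcal/mol, inside the margin; since the margin is the span's longer side, a step beyond the end nearer the median can still lie inside it.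

How often such an estimate holds was counted on some computed cases of the class; for further cases it may hold less often.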